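Which bonds change in `C[C:1](=O)[N:7](C)/[CH:6]=[N:2]/C1CCC1>>C[C:1](=O)[N:2](C1CCC1)/[CH:6]=[N:7]/C`, and what barrier does the step have?

C1-N2 has to form and C1-N7 has to break. As drawn, from left to right, this step is a 1,3-shift of an acyl group between the two nitrogens of an amidine.

Let us go through the left-hand structure patiently, atom by atom. C1 is the carbonyl carbon of an acetyl group: it bears a methyl group, a doubly bonded oxygen and one bond to nitrogen, and that nitrogen is N7. N7 has three single bonds, to C1, to a methyl group and to C6. C6 bears one hydrogen and stands between the two nitrogens, singly bonded to N7 and doubly bonded to N2. N2 has two neighbours as drawn, C6 and a cyclobutyl group. The ring of that cyclobutyl group holds four carbon atoms, and it is the same on both sides of the arrow. Neither nitrogen carries a hydrogen, and no formal charge stands anywhere in either drawn structure.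

Now trace the chain from C1 through N7 and C6 to N2. Every bond that changes lies on this chain or closes it, and the oxygen on C1 is touched by none of them. Besides the two bonds named at the start, two others change their order. N7-C6 rises to a double bond. C6-N2 drops to a single bond. C1 keeps its methyl group and its oxygen, and C6 keeps its hydrogen. The methyl group stays on N7 and the cyclobutyl group stays on N2.

What is new in the product is this: N2 now bears the acetyl group as its third substituent, and N7, with its methyl group, is doubly bonded to C6.

In this class one molecule passes through the saddle point; level, geometries and harmonic frequencies: B3LYP-D3(BJ)/def2-SVP; an ideal gas, 298.15 K, 1 atm; barriers count from the reactant at its lowest located minimum. A Gibbs free energy of activation adds to the electronic barrier the changes in zero-point energy, thermal enthalpy and, times minus the temperature, entropy. This reaction's barrier: 40.3 kcal/mol in electronic energy, 38.8 kcal/mol in free energy; the correction is -1.5 kcal/mol. In the 59 reactions counted for this class the median correction is -1.3 kcal/mol, four in five from -2.1 kcal/mol to -0.5 kcal/mol; here it lies inside that range. Among these reactions a correction of -1.3 kcal/mol brought the electronic barrier to the one in free energy, within a margin of 0.8 kcal/mol, in at least four cases in five. What the median correction gives here, 39.0 kcal/mol, misses the computed 38.8 kcal/mol by 0.2 kcal/mol: inside the margin.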